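A: Here is the step: `CO[C:8]1=[C:5](C(C)C)[C@H:3]2CC[C@@H:1]1[C:2]2=[O:6]>>CO[C:8]1=[CH:1]CC[CH:3]=[C:5]1C(C)C.[C-:2]#[O+:6]`. C3-C2 and C1-C2 have to break, and C2 leaves still joined to O6.

A: As drawn, from left to right, this step is a cheletropic loss of carbon monoxide from a cyclic ketone to a diene.

B: What sits on or next to those atoms?

A: C2 is the carbonyl carbon, a one-atom bridge between C1 and C3 across a six-membered ring. C1 is bonded to C8, which bears the methoxy group. C3 is bonded to C5, which bears the isopropyl group. C8 and C5 share the ring's double bond.

B: In the drawn product, C8-C1 rises to a double bond, C3-C5 rises to a double bond, C2-O6 rises to a triple bond, and C5-C8 drops to a single bond. The groups on C8 and C5 differ. How do the two breaking bonds compare at the transition state?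

A: The path starts with C3-C2 measuring 1.54 Å at the reactant end of the path and C1-C2 measuring 1.55 Å. At the saddle point, C3-C2 at the transition state, 2.03 Å, is shorter than C1-C2, 2.11 Å.

B: How far has each bond come?

A: Here, by bond order is meant the Wiberg bond order in the IAO basis, by charge the IAO charge, at B3LYP-D3(BJ)/def2-SVP. C3-C2 stands at 53% of its change in bond order at the transition state, and C1-C2 stands at 57% of its change in bond order. The pair shows a synchronicity of 0.96 at the transition state.

B: And the ring, with the departing carbonyl group?

A: The ring bonds have a C3-C5 bond order of 1.35 at the transition state, a C8-C1 bond order of 1.33 and a C5-C8 bond order of 1.31. The departing unit has a C2-O6 bond order of 2.18.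

B: Where does that put the saddle point, and is there any intermediate stage on the path?

A: The transition state is central, and the path has a single stage.

B: How high is it?

A: For the energies, unless the sentence names something else, read every energy as electronic energy at PBE0-D3(BJ)/def2-SVP on geometries from B3LYP-D3(BJ)/def2-SVP in the gas phase and every barrier as measured from the reactant at its lowest located minimum. The calculation gives a barrier of 40.3 kcal/mol at PBE0-D3(BJ)/def2-SVP//B3LYP-D3(BJ)/def2-SVP in the gas phase, in electronic energy, above the reactant at its lowest located minimum.

B: Where does the step end?

A: It ends with a reaction energy of 19.1 kcal/mol at PBE0-D3(BJ)/def2-SVP//B3LYP-D3(BJ)/def2-SVP in the gas phase, in electronic energy, between the separate, relaxed molecules of the two sides. On the same geometries the more reliable ωB97M-V/def2-TZVP gives this step a reaction energy of +5.0 kcal/mol.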